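Which end of `CCc1ccco1` bonds to which end of `C=C(C#N)C#N`, and how high is the barrier each way?

Let us start with what the drawings show, and read the labels slowly, because everything below hangs on them. In the ring `CC[c:4]1o[cH:6][cH:9][cH:7]1`, the ethyl group sits on C4, one of the two carbons bonded to the ring oxygen. The other carbon bonded to that oxygen is C6, which carries a single hydrogen. The remaining ring carbons are C7, next to C4, and C9, next to C6. In the partner `N#C[C:1](C#N)=[CH2:2]`, both cyano groups sit on C1, and C2 is a methylene end.

Each of the two oxygen-bound ring carbons must bond to one alkene carbon, and there are two ways to pair them. On the ortho path, C4-C1 and C6-C2 are the two new bonds, and the product is `CC[C@:4]12[CH:7]=[CH:9][C@H:6]([CH2:2][C:1]1(C#N)C#N)O2`. The two substituted carbons end up joined there. On the meta path the pairing is crossed: C4-C2 and C6-C1 form, and the product is `CC[C@:4]12[CH:7]=[CH:9][C@H:6](O1)[C:1](C#N)(C#N)[CH2:2]2`. In either product the ring oxygen still bridges C4 and C6. The ring changes are the same on both paths: C7-C9 rises to a double bond, while C4-C7 and C9-C6 each drop to a single bond. C1-C2 drops to a single bond as well. On both paths the reacting atoms form a ring of six atoms at the transition state.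

What might one look for before any energy is known? A forecaster reasoned from these structures alone. The forecaster reasoned that the two cyano groups would pull electron density onto C1, which would leave C2 as the electrophilic end. It expected the unsubstituted C6 to be the more nucleophilic end of the ring. The forecaster thought that positive charge left on C4 would be stabilized by the ring oxygen and the ethyl group. The forecaster reasoned that negative charge on C1 would be stabilized by the two cyano groups. The forecaster argued that the ortho path would pair nucleophilic C6 with electrophilic C2, while the meta path would pair the wrong ends. The forecaster thought that the meta path would either start its bond from the less nucleophilic C4 or leave charge on C6 with only the oxygen to help. The forecaster expected that the ortho path would have the lower barrier, and it guessed a definite size for the gap.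

What follows is electronic energy at ωB97M-V/def2-TZVP on geometries from B3LYP-D3(BJ)/def2-SVP in the gas phase wherever nothing else is named, with each barrier counted from the separated molecules. On the two barriers, the blind forecast that the ortho path would have the lower barrier holds: the barrier in electronic energy above the separated molecules at ωB97M-V/def2-TZVP//B3LYP-D3(BJ)/def2-SVP in the gas phase on the meta path, 10.7 kcal/mol, is higher than that on the ortho path, 6.5 kcal/mol. The blind forecast of 2.5 kcal/mol for the gap by which the ortho path would lie below the other, both barriers taken in electronic energy above the separated molecules at ωB97M-V/def2-TZVP//B3LYP-D3(BJ)/def2-SVP in the gas phase, came out 1.7 kcal/mol too small, which counts as a hit.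

In the calculation, the ortho path is favoured over the meta path, of the paths computed, and the barrier in electronic energy above the separated molecules at ωB97M-V/def2-TZVP//B3LYP-D3(BJ)/def2-SVP in the gas phase of the ortho path lies 4.2 kcal/mol below that of the meta path. Turning to the products, the reaction energy in electronic energy between the separate, relaxed molecules of the two sides at ωB97M-V/def2-TZVP//B3LYP-D3(BJ)/def2-SVP in the gas phase on the meta path, -15.1 kcal/mol, and that on the ortho path, -15.9 kcal/mol, are about the same. For comparison, the barrier in electronic energy above the separated molecules at B3LYP-D3(BJ)/def2-SVP in the gas phase on the meta path, 6.6 kcal/mol, is higher than that on the ortho path, 1.0 kcal/mol.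

What do the two transition states look like, then? Charges are IAO charges and bond orders are Wiberg bond orders in the IAO basis, at B3LYP-D3(BJ)/def2-SVP. Start with the ortho structure, where the ortho transition state is early. Between its two new bonds, C6-C2 is further along than C4-C1 at the ortho transition state. Now the meta structure, where the meta transition state is central. Between the new bonds on this path, at the meta transition state, C6-C1 is less advanced than C4-C2. Setting the two structures side by side, the mean share of their change in bond order that the two forming bonds have made at the ortho transition state, 35%, is smaller than that at the meta transition state, 42%. As for how evenly the two bonds share the change, the synchronicity at the meta transition state, 0.51, is larger than that at the ortho transition state, 0.36.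

Next come the two oxygen-bound ring carbons. At the ethyl-bearing carbon, the charge on C4 at the ortho transition state, 0.26 e, is more positive than that at the meta transition state, 0.21 e. At its partner across the oxygen, the charge on C6 at the meta transition state, 0.10 e, is more positive than that at the ortho transition state, 0.05 e.

How does the charge on C6 go along with the barrier in this pair?

In this pair the lower barrier in electronic energy above the separated molecules at ωB97M-V/def2-TZVP//B3LYP-D3(BJ)/def2-SVP in the gas phase goes with the less positive charge on C6 at the transition state.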